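How high is the barrier of the step `C[CH2:8][C@@:2]([O-:9])([O:6]C)[C:4](C)=[O:5]>>C[CH2:8][C@@:4](C)([C:2](=[O:9])[O:6]C)[O-:5]`, and what does its transition state look like? The forecaster reasoned from the structures that the negatively charged O9 would push electron density into C2-C8, while the carbonyl at C4 would pull the ethyl carbon across to its new position. The step drawn here, read from left to right, is a 1,2-shift of a carbon group in the alkoxide adduct of an aliphatic 1,2-diketone, the migration step of the benzilic ester rearrangement.

The drawing can be read as follows. C2 carries O9, the methoxy oxygen O6, the ethyl group through C8, and the carbonyl carbon C4. C2-C8 breaks, C8-C4 forms, O9-C2 rises to a double bond and C4-O5 drops to a single bond.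

The forecaster argued that the step should release a great deal of free energy, because the adduct would become a methyl ester with a strongly stabilized carbonyl. It concluded that the transition state should come early, with the ethyl carbon only beginning to approach C4. The forecaster thought that a primary alkyl carbon should migrate less readily than hydride or an aryl group, and that the strong push from the alkoxide should still hold the barrier down. The forecaster pictured an asymmetric bridge at the saddle point. The breaking bond should be stretched only in a limited way, and the forming bond should remain long, with the ethyl carbon expected to stay closer to C2.

Now to the calculation. What follows is free energy (low modes after Grimme, 1 atm) at ωB97M-V/def2-TZVP on geometries from B3LYP-D3(BJ)/ma-def2-SVP (with p functions on hydrogen) in a conductor-like polarizable continuum model of water wherever nothing else is named, with each barrier counted from the reactant at its lowest located minimum; the geometries were optimised in that medium too. The path has a single stage. The saddle point on that path carries a single imaginary frequency of 346i cm-1. The climb to it comes out as a 22.8 kcal/mol barrier in free energy (low modes after Grimme, 1 atm) above the reactant at its lowest located minimum at ωB97M-V/def2-TZVP//B3LYP-D3(BJ)/ma-def2-SVP (with p functions on hydrogen) in a conductor-like polarizable continuum model of water. The blind forecast of 14.0 kcal/mol for the barrier in free energy (low modes after Grimme, 1 atm) above the reactant at its lowest located minimum at ωB97M-V/def2-TZVP//B3LYP-D3(BJ)/ma-def2-SVP (with p functions on hydrogen) in a conductor-like polarizable continuum model of water lies 8.8 kcal/mol under the calculated value.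

Next come the two carbon bonds of the shift. For the old bond, the optimised structures have C2-C8 measuring 1.55 Å at the reactant end of the path and C2-C8 measuring 2.10 Å at the transition state. The forecast of 1.98 Å for C2-C8 is 0.12 Å shorter than the calculated value and counts as a hit. For the new bond, the geometries show C8-C4 measuring 1.55 Å at the product end of the path and C8-C4 measuring 2.24 Å at the transition state. The forecast of 2.25 Å for C8-C4 is 0.01 Å longer than the calculated value and counts as a hit. Set side by side, C2-C8 at the transition state, 2.10 Å, is shorter than C8-C4, 2.24 Å.

The electronic side of the saddle point comes next. The bond orders are of Wiberg's kind, in the IAO basis and the charges are IAO charges, at B3LYP-D3(BJ)/ma-def2-SVP (with p functions on hydrogen). The two carbon bonds stand at a bond order of 0.39 for C2-C8 at the transition state and a bond order of 0.27 for C8-C4. Around them, the oxygen bonds show a bond order of 1.43 for O9-C2, a bond order of 1.51 for C4-O5 and a bond order of 0.94 for C2-O6. The migrating carbon has a charge of -0.26 e on C8 at the reactant end of the path and a charge of -0.35 e on C8 at the transition state. The carbon it departs from has a charge of 0.38 e on C2 at the reactant end of the path and a charge of 0.42 e on C2 at the transition state, and the carbon receiving it has a charge of 0.38 e on C4 at the reactant end of the path and a charge of 0.32 e on C4 at the transition state.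

In the motion across the saddle point, C2-C8 makes up 73% of the stretching of the two forming and breaking bonds in the imaginary mode, and C8-C4 makes up 27% of the stretching of the two forming and breaking bonds in the imaginary mode. The remaining question is how far each bond has travelled. Here C2-C8 stands at 59% of its change in bond order at the transition state, and C8-C4 stands at 28% of its change in bond order. At the transition state, C2-C8 is further along than C8-C4. Over the pair, on average the two forming and breaking bonds stand at 43% of their change in bond order at the transition state, and the calculation assigns a synchronicity of 0.65 at the transition state. The blind forecast that the transition state would be early does not hold: the saddle point is central.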